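Exam question: for the step `C[NH:1][O:3][CH2:7][N:5](N)[CH2:6]C>>N[N:5]=[CH2:7].C[N@@H+:1]([O-:3])[CH2:6]C`, how high is the barrier, and how far does that number differ from one level of theory to another?

The answer starts with the bonds. C6-N1 forms, C6-N5 breaks, C7-O3 breaks, and C7-N5 rises to a double bond. In the drawn reactant, a chain links N1 to O3, O3 to C7 and C7 to N5. N5 carries an amino group as well as the ethyl group that holds C6, while N1 carries a methyl group and a hydrogen. The ethyl group therefore passes from N5 to N1, and one molecule gives two. One of them is `[CH2:7]=[N:5]N`, with a methylene end at C7 double-bonded to N5. The other is `C[CH2:6][N@@H+:1](C)[O-:3]`, in which N1 bears a formal positive charge and O3 a formal negative charge.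

The saddle point and the minima on both sides were optimised at B3LYP-D3(BJ)/def2-SVP in gas phase, and every other level is a single point on those structures. Two questions stay open for this one saddle point. What does each other level do to the barrier, and in which direction? How high is the barrier at each level, and what becomes of the reaction energy? What follows is electronic energy at B3LYP-D3(BJ)/def2-SVP in the gas phase wherever nothing else is named, with each barrier counted from the minimum at the reactant end of the path.

What does the dispersion term do to the barrier? At B3LYP-D3(BJ)/def2-SVP, in electronic energy, the D3(BJ) dispersion term lowers the barrier, counted from the minimum at the reactant end of the path, by 1.7 kcal/mol. What does the change to another functional and another basis set do? Going from B3LYP-D3(BJ)/def2-SVP to ωB97M-V/def2-TZVP//B3LYP-D3(BJ)/def2-SVP, in electronic energy in the gas phase, raises the barrier, counted from the minimum at the reactant end of the path, by 9.2 kcal/mol.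

With the shifts stated, the barriers themselves remain. Keeping the structures of the saddle point and of the minima on both sides as B3LYP-D3(BJ)/def2-SVP gave them, the barrier in electronic energy above the minimum at the reactant end of the path in the gas phase is 77.4 kcal/mol at B3LYP-D3(BJ)/def2-SVP, 79.1 kcal/mol at B3LYP/def2-SVP and 86.6 kcal/mol at ωB97M-V/def2-TZVP.

Now the reaction energies, taken in the same order of levels. For the two ends of this step, the calculation has a reaction energy in electronic energy between the minima at the two ends of the path at B3LYP-D3(BJ)/def2-SVP in the gas phase that comes to 17.2 kcal/mol. Beside it stands a reaction energy in electronic energy between the minima at the two ends of the path at B3LYP/def2-SVP//B3LYP-D3(BJ)/def2-SVP in the gas phase that comes to 17.0 kcal/mol. The third entry is a reaction energy in electronic energy between the minima at the two ends of the path at ωB97M-V/def2-TZVP//B3LYP-D3(BJ)/def2-SVP in the gas phase that comes to 17.7 kcal/mol.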